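Question: for the step `C[N:6](C)O.C[CH:3]1[O:7][CH2:8]1>>C[CH:3]=[CH2:8].C[N+:6](C)(O)[O-:7]`, how high is the barrier, how long are the changing bonds at the saddle point, and what does the transition state look like?

The forecaster thought first of an oxygen atom handed from one partner to the other. In the drawn structures, `C[CH:3]1[O:7][CH2:8]1` holds O7 in a three-membered ring with C3 and C8, and C3 carries a methyl group. The second reactant, `C[N:6](C)O`, has N6 bonded to two methyl groups and one hydroxyl group. Between the reactant and product pictures O7-N6 forms, C3-O7 breaks and C8-O7 breaks. The products are `C[CH:3]=[CH2:8]` and `C[N+:6](C)(O)[O-:7]`, the second drawn with a positive formal charge on N6 and a negative one on O7.

The forecaster reasoned that two carbon-oxygen single bonds would be given up for a pi bond between the carbons, an opened ring and a weak dative bond to nitrogen. It reasoned that the charge-separated product would be poorly stabilised without a surrounding medium, and that the hydroxyl group should make N6 a weaker donor. The products were therefore expected to lie high above the reactants. For the reverse reaction, oxygen delivery to an unactivated alkene, the forecaster assumed a further cost on top of that. The forward barrier was expected to be made up of these two contributions.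

From that energy balance the forecaster concluded that the transition state should look like the products. It pictured the alkene as nearly formed and the ring bonds to oxygen as stretched beyond their normal length. The forecaster argued that the methyl group on C3 should support positive character there, and that C3-O7 should therefore be strongly stretched. O7-N6 was expected to be fairly short, somewhat above its length in the finished product.

The energies are electronic energies at B3LYP-D3/TZVP in the gas phase, each side as the set optimised it, each molecule on its own: the energies and the saddle point come from the RGD1 data set, which assigned the saddle point to this reaction with a trained classifier and reports no path followed from it at a DFT level. Ours are the bond orders (Wiberg, IAO basis) and the IAO charges, at B3LYP-D3(BJ)/def2-SVP on the set's geometries.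

The geometry comes before the energies. For the bond from oxygen to nitrogen, the optimised saddle point has O7-N6 measuring 1.81 Å at the transition state. About this distance, the forecast of 1.60 Å for O7-N6 is 0.21 Å shorter than the calculated value. On the ring side of O7, the bond to the methyl-bearing carbon appears as C3-O7 measuring 1.98 Å. The forecast of 2.15 Å for C3-O7 is 0.17 Å longer than the calculated value. Its neighbour to the methylene carbon can be set beside it: C3-O7 at the transition state, 1.98 Å, is shorter than C8-O7, 2.02 Å.

Bond orders describe the same picture in another measure. Between oxygen and nitrogen the analysis finds an O7-N6 bond order of 0.51 at the transition state. For the two ring bonds, the bond order of C3-O7 at the transition state, 0.37, and that of C8-O7, 0.38, are about the same. The link between the two ring carbons, drawn single in the reactant and double in the product, shows a C3-C8 bond order of 1.52 at the transition state.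

How far has each bond changed at the saddle point? As shares of the whole change, O7-N6 has made 41% of its change in bond order, and C3-O7 has made 61% of its change in bond order. The second ring bond gives the same kind of figure: C8-O7 has made 61% of its change in bond order. Setting bond making against bond breaking, C3-O7 is further along than O7-N6 at the transition state. Over all of them, on average the three forming and breaking bonds stand at 54% of their change in bond order at the transition state. As to the look of the saddle point, the blind forecast that the transition state would be late does not hold: this is a central transition state.

Now the energies. For the balance of the two sides the calculation gives a reaction energy of 17.9 kcal/mol. In the other direction, from propene and the oxidised amine, there is a 35.0 kcal/mol reverse barrier above the separate products. The forward direction shows a barrier above the separate reactants that comes to 52.8 kcal/mol. On this height, the blind forecast of 70.0 kcal/mol for the barrier lies 17.2 kcal/mol over the calculated value. A second calculation, at the more reliable ωB97M-V/def2-TZVP//B3LYP-D3(BJ)/def2-SVP and with each molecule at its lowest located minimum, gives this step a forward barrier of 64.3 kcal/mol and a reaction energy of +23.6 kcal/mol.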